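Study notes on one step, forecast first and calculation second. The forecaster could see the structures, the bonds that change, the level, the medium and what was asked. It could see no number of the calculation. So everything up to the lengths below is reasoning from drawings alone, and I want to keep that apart from what came out later.

The reaction as drawn: `C[C:6](=[O:7])[C:5](c1ccccn1)=[C:9]=[O:4].[CH:10]#[CH:2]>>C[c:6]1[o:7][cH:10][cH:2][c:9](=[O:4])[c:5]1-c1ccccn1`. The step drawn here, read from left to right, is a [4+2] cycloaddition of an alpha-oxoketene with an alkyne to a 4H-pyran-4-one. Partner A is `C[C:6](=[O:7])[C:5](=[C:9]=[O:4])c1ccccn1`, which bears O4, C5, C6, O7 and C9, and partner B is `[CH:10]#[CH:2]`, which bears C2 and C10.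

Reading the labels: O7 is bonded to C6, C6 to C5, and C5 to C9, which carries O4. C5 also carries the pyridyl group, and C6 carries the methyl group. Two bonds form, O7-C10 and C9-C2. The product has a six-membered ring.

The forecaster pictured partner A as a four-atom unit running from O7 through C6 and C5 to C9. It reasoned that the central ketene carbon C9 would be the natural site of first attack. It reasoned that O7 would be a poor nucleophile toward partner B. The forecaster expected one concerted passage with the two new bonds strongly unequal. It expected C9-C2 to reach a distance where a forming carbon-carbon bond has made real progress. It expected O7-C10 to stay long at the transition state. For the height, the forecaster argued that partner B carries no group that would polarize the encounter. It also expected a clear entropic cost from combining two small molecules. The forecaster concluded with one number for the barrier from those two arguments. The forecaster judged the transition state central, averaging over both bonds and the bending of partner B.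

Now the calculation, geometry to begin with. The path runs in one stage. The optimised saddle point has C9-C2 at 2.06 Å at the transition state. The forecast of 2.05 Å for C9-C2 is 0.01 Å shorter than the calculated value and counts as a hit. The second new bond comes in with O7-C10 at 2.19 Å. The forecast of 2.50 Å for O7-C10 is 0.31 Å longer than the calculated value. For scale, the finished ring has C9-C2 at 1.47 Å at the product end of the path and O7-C10 at 1.35 Å.

Distances alone leave out the electrons, so bond orders come next. The bond orders are of Wiberg's kind, in the IAO basis and the charges are IAO charges, at B3LYP-D3(BJ)/def2-SVP. The saddle point carries a bond order of 0.34 for C9-C2 at the transition state and a bond order of 0.18 for O7-C10. Inside partner B there is a bond order of 2.54 for C10-C2. The chain of partner A has a bond order of 1.16 for C6-C5, a bond order of 1.63 for O7-C6 and a bond order of 1.38 for C5-C9. The carbonyl end of the ketene unit stands at a bond order of 1.95 for C9-O4.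

How far along is the step at this point? C9-C2 has covered 32% of the way to its product bond order, and O7-C10 has covered 16% of the way to its product bond order. The two forming bonds have made 24% of their change in bond order on average. The blind forecast that the transition state would be central does not hold: the transition state is early. Comparing the two new bonds directly, at the transition state, O7-C10 is less advanced than C9-C2.

Which way does charge move between the partners? Start with the frontier orbitals. Partner A has the HOMO of partner A at -6.6 eV at B3LYP-D3(BJ)/def2-SVP and the LUMO of partner A at -1.7 eV at B3LYP-D3(BJ)/def2-SVP. Partner B has the HOMO of partner B at -8.0 eV at B3LYP-D3(BJ)/def2-SVP and the LUMO of partner B at 1.0 eV at B3LYP-D3(BJ)/def2-SVP. Pairing them up, the gap from the HOMO of partner B to the LUMO of partner A at B3LYP-D3(BJ)/def2-SVP, 6.3 eV, is smaller than the gap from the HOMO of partner A to the LUMO of partner B at B3LYP-D3(BJ)/def2-SVP, 7.5 eV. At the saddle point itself, partner A has taken up 0.13 e of charge at the transition state, and partner B has given up 0.13 e of charge at the transition state. Atom by atom, the carbon of partner B that meets O7 appears as C10 with a charge of -0.19 e at the reactant end of the path and then C10 with a charge of -0.04 e at the transition state.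

The remaining question is how high the step stands. Barriers are counted from the complex of the two partners; unless something else is named they are given in free energy (low modes after Grimme, 1 M), in the gas phase, at M06-2X/def2-TZVP//B3LYP-D3(BJ)/def2-SVP. Across the whole step the calculation has a reaction energy in free energy (low modes after Grimme, 1 M) between the minima at the two ends of the path at M06-2X/def2-TZVP//B3LYP-D3(BJ)/def2-SVP in the gas phase that comes to -48.0 kcal/mol. Two continuum checks on the medium belong in these notes as well. Going from the gas phase to the SMD (solvation model based on density) continuum model of acetonitrile at B3LYP-D3(BJ)/def2-SVP, in electronic energy, raises the barrier, counted from the separated molecules, by 1.6 kcal/mol. Going from the gas phase to the SMD (solvation model based on density) continuum model of toluene at B3LYP-D3(BJ)/def2-SVP, in electronic energy, moves the barrier, counted from the separated molecules, by 0.7 kcal/mol, which counts as about the same. Back to the gas phase and the comparison of functionals. The barrier in free energy (low modes after Grimme, 1 M) above the complex of the two partners in the gas phase, always with the saddle point and the minima on both sides as optimised at B3LYP-D3(BJ)/def2-SVP, comes to 23.6 kcal/mol at B3LYP-D3(BJ)/def2-SVP, 21.6 kcal/mol at B3LYP-D3(BJ)/6-31G(d), 28.1 kcal/mol at ωB97X-D/def2-SVP, 30.0 kcal/mol at ωB97X-D/def2-TZVP and 29.5 kcal/mol at M06-2X/def2-TZVP. The blind forecast of 29.0 kcal/mol for the barrier in free energy (low modes after Grimme, 1 M) above the complex of the two partners at M06-2X/def2-TZVP//B3LYP-D3(BJ)/def2-SVP in the gas phase lies 0.5 kcal/mol under the calculated value and counts as a hit.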